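`C[C:1]1(C)[CH:5]=[CH:4][CH:9]=[CH:8][S:7]1>>C[C:1](C)=[CH:5]/[CH:4]=[CH:9]\[CH:8]=[S:7]`

`C[C:1]1(C)[S:7][CH:8]=[CH:9][CH:4]=[C:5]1C(F)(F)F>>C[C:1](C)=[C:5](C(F)(F)F)/[CH:4]=[CH:9]\[CH:8]=[S:7]`

Each of the two reactions drawn here, read from left to right, is a six-electron ring opening of a 2H-thiopyran, in which the bond from sulfur to the saturated ring carbon breaks, to an open-chain thiocarbonyl compound with a cis middle double bond.

One thing separates the two starting rings: the hydrogen member has a hydrogen on C5, and the trifluoromethyl member has a trifluoromethyl group on that same carbon. Everything else in the two drawings is shared. Each molecule is a six-membered ring of five carbons and one sulfur. Going round from the sulfur, S7 is bonded to C8, C8 is double-bonded to C9, C9 is bonded to C4, C4 is double-bonded to C5, C5 is bonded to C1, and C1 closes the ring back to S7. C1 is the saturated carbon and carries two methyl groups. In both members one bond breaks, S7-C1, and no new bond forms. The rest is a rewriting of the double bonds: C1-C5 rises to a double bond, C5-C4 drops to a single bond, C4-C9 rises to a double bond, C9-C8 drops to a single bond, and S7-C8 rises to a double bond. The changed group stands on C5, directly next to C1, one end of the bond that breaks. Each product is an open chain of three double bonds in a row, running from the two methyl groups on C1 to S7 at the other end, and C5 still carries its hydrogen or its trifluoromethyl group.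

A barrier means, for both members, the height above the reactant at its lowest located minimum; the level B3LYP-D3(BJ)/def2-SVP and the gas phase hold for every barrier here; no lower barrier is named where the two lie within 1.0 kcal/mol; one set of geometries, from B3LYP-D3(BJ)/def2-SVP, serves both kinds of energy, and the harmonic frequencies come from there too; the free energies are for 298.15 K, each molecule taken as an ideal gas at 1 atm.

In electronic energy, the hydrogen member has a barrier of 22.6 kcal/mol and the trifluoromethyl member one of 24.8 kcal/mol; between the two lies a gap of 2.2 kcal/mol, the hydrogen member being the lower.

In free energy the calculation gives 21.0 kcal/mol for the hydrogen member and 22.7 kcal/mol for the trifluoromethyl member, a gap of 1.7 kcal/mol with the hydrogen member as the lower.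

With the change of the kind of energy the hydrogen member's barrier moves by -1.6 kcal/mol and the trifluoromethyl member's by -2.1 kcal/mol; the trifluoromethyl member's barrier less the hydrogen member's makes a gap of +2.2 kcal/mol before the change and of +1.7 kcal/mol after, a move of 0.5 kcal/mol.

Across 263 counted pairs of 242 reactions in this class, by size, the median move is 1.6 kcal/mol for a barrier and 0.2 kcal/mol for a gap, and eight gaps of ten move by 0.7 kcal/mol or less; of the 160 pairs whose gap is called in electronic energy, the order is kept in free energy by 150, turned round by none and too close to call for 10; the count holds this pair too.

If a further pair of this class is in question, the estimate of the gap in free energy is the gap in electronic energy, to within 0.7 kcal/mol in eight cases of ten; a barrier by itself moves by 1.6 kcal/mol in the median, at least twice as far as a gap (0.2 kcal/mol); these numbers are on the change of the kind of energy alone, not on how true the harmonic treatment is.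

This pair's gap moves by 0.5 kcal/mol, within the 0.7 kcal/mol that eight of ten keep; the order of the two holds, with the hydrogen member the lower in electronic energy as in free energy.

How often such an estimate holds was counted on some computed cases of the class; for further cases it may hold less often.

With the geometries unchanged, a better level, ωB97M-V/def2-TZVP, gives electronic barriers of 30.9 kcal/mol for the hydrogen member and 31.9 kcal/mol for the trifluoromethyl member. By those values the two barriers are too close to rank. In free energy, by the same corrections as above, they become 29.3 kcal/mol for the hydrogen member and 29.8 kcal/mol for the trifluoromethyl member, so there the two barriers are too close to rank.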